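How far along is the bond that has to form here when the path crosses its saddle point? The step as drawn: `C/[CH:2]=[CH:6]/[CH-:7][N+:3](c1ccc(C#N)cc1)=[CH2:8]>>C[C@H:2]1[CH2:8][N:3](c2ccc(C#N)cc2)[CH:7]=[CH:6]1`. The step drawn here, read from left to right, is a 1,5-electrocyclisation of a C-vinyl azomethine ylide.

Read the left side along the chain. C2 carries the methyl group and is double-bonded to C6. C6 is joined to C7, which holds the formal minus charge. C7 is bonded to N3, which holds the formal plus charge and carries the aryl ring with its cyano group. N3 is double-bonded to the methylene end, C8. On the right both formal charges are gone, and a five-membered ring stands with N3 in it.

Now the bookkeeping. One bond forms: C8-C2. Along the chain, C6-C2 drops to a single bond, C7-C6 rises to a double bond and N3-C8 drops to a single bond. Open questions for later me: how long is the gap between C8 and C2 at the saddle point? Does the chain change in one go or in separate stages? What charge sits on the two ends of the new bond? How high is the pass, and where does the step end?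

Start with the geometry. The optimised saddle point has a single imaginary frequency of 270i cm-1 and a C8-C2 distance of 2.53 Å at the transition state. The finished bond has a C8-C2 distance of 1.56 Å at the product end of the path.

Next, bond orders, with the definitions noted down: the bond orders are of Wiberg's kind, in the IAO basis and the charges are IAO charges, at B3LYP-D3(BJ)/def2-SVP. The saddle point has C8-C2 with a bond order of 0.41 at the transition state. C8-C2 stands at 29% of its change in bond order. For the chain, the same structure gives C7-C6 with a bond order of 1.49, N3-C8 with a bond order of 1.23 and C6-C2 with a bond order of 1.43. The saddle point is early. Along the path the bonds change in one stage.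

What about the charges on the two ends? At the methylene end the calculation has -0.35 e on C8 at the reactant end of the path, then -0.31 e on C8 at the transition state. At the methyl-bearing end it has -0.17 e on C2 at the reactant end of the path, then -0.14 e on C2 at the transition state.

Now the height of the pass. For the energies, here the level is ωB97M-V/def2-TZVP//B3LYP-D3(BJ)/def2-SVP in the gas phase, energies are told in free energy (harmonic, 1 atm) and a barrier is measured from the minimum at the reactant end of the path, save where something else is named. The climb comes to an 8.2 kcal/mol barrier at ωB97M-V/def2-TZVP//B3LYP-D3(BJ)/def2-SVP in the gas phase, in free energy (harmonic, 1 atm), above the minimum at the reactant end of the path.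

Does a polar continuum change that? Going from the gas phase to the SMD (solvation model based on density) continuum model of acetonitrile at B3LYP-D3(BJ)/def2-SVP, in electronic energy, moves the barrier, counted from the reactant at its lowest located minimum, by 0.6 kcal/mol: the two values count as about the same.

Where does the step end? The path finishes with a -48.5 kcal/mol reaction energy at ωB97M-V/def2-TZVP//B3LYP-D3(BJ)/def2-SVP in the gas phase, in free energy (harmonic, 1 atm), between the minima at the two ends of the path.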